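`C[C:5]1=[CH:3]CCCC1=O.FC(F)(F)[C:7](=[O:9])[O:6][OH:2]`

On the ring, C5 carries a methyl group and stands next to the ketone carbon, while C3 carries one hydrogen. In the peracid, O2 carries H2 and is joined to O6; O6 sits on C7, which also bears O9 and the trifluoromethyl group.

The step as drawn is `C[C:5]1=[CH:3]CCCC1=O.FC(F)(F)[C:7](=[O:9])[O:6][OH:2]>>C[C@@:5]12C(=O)CCC[C@@H:3]1[O:2]2.FC(F)(F)[C:7]([OH:9])=[O:6]`.

The step drawn here, read from left to right, is an epoxidation of an alkene by a peracid (the Prilezhaev reaction).

C5-O2 and C3-O2 form; O2-O6 and O2-H2 break, and H2-O9 forms.

How high should the climb be? The forecaster reasoned that the ketone beside C5 would pull density out of the double bond. It reasoned that the methyl group on C5 would give some back. The forecaster reasoned that the trifluoromethyl group would make the peracid very reactive. The forecaster expected a barrier somewhat above that of an alkene lacking the ketone.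

And the energy balance? The forecaster reasoned that losing the weak oxygen-oxygen bond and gaining two strong carbon-oxygen bonds would decide it. It expected the new three-membered ring and the lost conjugation to take back part of this. It expected a strongly exothermic step overall.

The setting, unless another is named: electronic energy, ωB97M-V/def2-TZVP//B3LYP-D3(BJ)/def2-SVP, the gas phase, with a barrier measured from the separated molecules.

How high is the saddle point, then? The calculation gives a 17.9 kcal/mol barrier at ωB97M-V/def2-TZVP//B3LYP-D3(BJ)/def2-SVP in the gas phase, in electronic energy, above the separated molecules. As to that height, the blind forecast of 18.0 kcal/mol for the barrier in electronic energy above the separated molecules at ωB97M-V/def2-TZVP//B3LYP-D3(BJ)/def2-SVP in the gas phase proved 0.1 kcal/mol too high, which counts as a hit.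

Does the kind of energy change the figure? Zero-point energy comes first, with a 17.7 kcal/mol barrier at ωB97M-V/def2-TZVP//B3LYP-D3(BJ)/def2-SVP in the gas phase, in electronic energy with zero-point energy, above the separated molecules.

The enthalpy of activation is the heat content of the saddle point minus that of the separated molecules. Here the step has a 17.8 kcal/mol barrier at ωB97M-V/def2-TZVP//B3LYP-D3(BJ)/def2-SVP in the gas phase, in enthalpy, above the separated molecules.

Free energy opens with a 29.4 kcal/mol barrier at ωB97M-V/def2-TZVP//B3LYP-D3(BJ)/def2-SVP in the gas phase, in free energy (harmonic, 1 atm), above the separated molecules. The treatment of low modes brings a 30.9 kcal/mol barrier at ωB97M-V/def2-TZVP//B3LYP-D3(BJ)/def2-SVP in the gas phase, in free energy (low modes after Grimme, 1 atm), above the separated molecules.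

What happens when only the level of theory changes? Keeping the structures of the saddle point and of the minima on both sides as B3LYP-D3(BJ)/def2-SVP gave them, the barrier in electronic energy above the separated molecules in the gas phase is 6.4 kcal/mol at B3LYP-D3(BJ)/def2-SVP, 11.0 kcal/mol at B3LYP/6-31G(d), 5.2 kcal/mol at B3LYP-D3(BJ)/6-31G(d), 10.4 kcal/mol at PBE0-D3(BJ)/def2-SVP and 17.9 kcal/mol at ωB97M-V/def2-TZVP.

Does a surrounding medium move the barrier? At B3LYP-D3(BJ)/def2-SVP, in electronic energy, the SMD (solvation model based on density) continuum model of acetonitrile in place of the gas phase moves the barrier, counted from the separated molecules, by 0.6 kcal/mol: the two values count as about the same.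

Where does the step lead? The path ends with a -56.8 kcal/mol reaction energy at ωB97M-V/def2-TZVP//B3LYP-D3(BJ)/def2-SVP in the gas phase, in electronic energy, between the minima at the two ends of the path. The blind forecast of -50.0 kcal/mol for the reaction energy in electronic energy between the separate, relaxed molecules of the two sides at ωB97M-V/def2-TZVP//B3LYP-D3(BJ)/def2-SVP in the gas phase proved 2.0 kcal/mol too high, which counts as a hit.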